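Question: for the rearrangement `C=C(O[CH:2]=[O:4])[C:8](=C)[NH2:6]>>C=C1O[CH:2]([NH2:6])[O:4][C:8]1=C`, how did a forecast made from the structures alone compare with the calculated transition state, item by item?

The forecaster could see the two drawn structures, the list of bonds that change, and the method that was going to be applied. It could see no energy, no length and no bond order from the calculation. What the drawing offers is this. In the reactant `C=[C:8]([NH2:6])C(=C)O[CH:2]=[O:4]` the amino nitrogen N6 sits on the vinylic carbon C8, and the formyl carbon C2 carries the carbonyl oxygen O4. C2 is linked to C8 through the ester oxygen and the neighbouring vinylic carbon. In the product `C=C1O[CH:2]([NH2:6])[O:4][C:8]1=C` the amino group stands on C2, and O4 is bonded to C8, so a five-membered ring with two ring oxygens and two exocyclic methylene groups has closed. Read as bonds: C2-N6 forms, C8-O4 forms, C8-N6 breaks, and C2-O4 drops to a single bond. The reacting atoms C2, N6, C8 and O4 form a ring of four atoms at the transition state.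

From this the forecaster reasoned that a four-centre exchange of partners should be geometrically disfavoured. It reasoned that the amino group would have to migrate across a short span while the formyl carbon pyramidalises and gives up its pi bond. The forecaster thought that the polar groups would soften the cost somewhat. It also reasoned that the product should not be clearly lower in energy than the reactant, since the conjugation of the ester and of the enamine would be lost. The forecaster concluded that the barrier should be high. On the geometry, the forecaster expected the forming carbon-nitrogen bond to be the longer of the two at the saddle point, since nitrogen would be only partly detached from its old carbon when bonding to the formyl carbon begins. As to position along the path, the forecaster pictured a central transition state.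

Now the calculation, beginning with geometry. The nitrogen starts with C8-N6 at 1.39 Å at the reactant end of the path. In the optimised saddle point the new carbon-nitrogen contact appears as C2-N6 at 1.49 Å at the transition state. On this length, the forecast of 1.95 Å for C2-N6 is 0.46 Å longer than the calculated value. For reference, the finished bond has C2-N6 at 1.43 Å at the product end of the path. The old carbon-nitrogen bond is found with C8-N6 at 1.89 Å at the transition state. The forecast of 1.85 Å for C8-N6 is 0.04 Å shorter than the calculated value and counts as a hit. The remaining side of the four-membered ring, the new carbon-oxygen contact, shows C8-O4 at 1.94 Å, to be set beside C8-O4 at 1.37 Å at the product end of the path. The saddle point has a single imaginary frequency of 633i cm-1. In that mode, of the stretching of the three forming and breaking bonds in the imaginary mode, C8-N6 makes up 54%, while of the stretching of the three forming and breaking bonds in the imaginary mode, C8-O4 makes up 42% and of the stretching of the three forming and breaking bonds in the imaginary mode, C2-N6 makes up 4%.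

The height of the saddle point comes next. For the energies, the level is ωB97M-V/def2-TZVP//B3LYP-D3(BJ)/def2-SVP in the gas phase and the energies are given in electronic energy, unless something else is named; a barrier is counted from the minimum at the reactant end of the path. The climb out of the reactant is a barrier in electronic energy above the minimum at the reactant end of the path at ωB97M-V/def2-TZVP//B3LYP-D3(BJ)/def2-SVP in the gas phase that comes to 69.9 kcal/mol. Against this number, the blind forecast of 42.0 kcal/mol for the barrier in electronic energy above the minimum at the reactant end of the path at ωB97M-V/def2-TZVP//B3LYP-D3(BJ)/def2-SVP in the gas phase lies 27.9 kcal/mol under the calculated value. The two ends of the path are separated by a reaction energy of 2.7 kcal/mol in electronic energy between the minima at the two ends of the path at ωB97M-V/def2-TZVP//B3LYP-D3(BJ)/def2-SVP in the gas phase.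

The remaining question is how far each bond has come when the top is reached. A word on the measure: by bond order is meant the Wiberg bond order in the IAO basis, by charge the IAO charge, at B3LYP-D3(BJ)/def2-SVP. For the nitrogen transfer, C2-N6 stands at 86% of its change in bond order at the transition state, and C8-N6 stands at 55% of its change in bond order. For the ring closure at oxygen, C8-O4 stands at 41% of its change in bond order. The carbonyl bond is left with a C2-O4 bond order of 1.20. Along the path C2-N6 changes before C8-N6, and along the path C2-N6 changes before C8-O4. The path runs in one stage, with a synchronicity of 0.79 at the transition state. On average the three forming and breaking bonds stand at 60% of their change in bond order at the transition state. Regarding the place of the saddle point on the path, the blind forecast that the transition state would be central does not hold: the saddle point is late.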